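`C/[N+:10]([CH2-:4])=[CH:3]/[C:2](C)=O.OC[C:9]#[CH:5]>>C[N:10]1[CH2:4][CH:5]=[C:9](CO)[C@@H:3]1[C:2](C)=O`

`C/[N+:10]([CH2-:4])=[CH:3]/[C:2](C)=[O:7].CC[C:9]#[CH:5]>>CC[C:9]1=[CH:5][CH2:4][N:10](C)[C@@H:3]1[C:2](C)=[O:7]`

As drawn, from left to right, either reaction is a 1,3-dipolar cycloaddition of an azomethine ylide to an alkyne.

The hydroxymethyl member and the ethyl member differ in one group, the substituent on C9 of the alkyne: hydroxymethyl in the one, ethyl in the other. Each alkyne is terminal, with a hydrogen on C5 and a triple bond joining C5 to C9. The partner is the same azomethine ylide in both reactions. Its nitrogen, N10, carries a methyl group and a positive formal charge. N10 is bonded to the methylene carbon C4, which carries the negative formal charge, and doubly bonded to C3, which bears an acetyl group through C2. In both reactions two bonds form, C3-C9 and C4-C5, and no bond is drawn as breaking. The triple bond C9-C5 is drawn as a double bond in the product, and the carbon-nitrogen double bond of the ylide is drawn as a single bond, with neither formal charge remaining. The varied group sits directly on a reacting atom: C9 is an end of the new bond C3-C9. Each product is a neutral five-membered ring of N10, C4, C5, C9 and C3, with the methyl group on N10, the acetyl group on C3 and the varied group on C9.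

Two barriers that lie 1.0 kcal/mol or less apart count as too close to call; either member's barrier starts from the separated molecules; one set of geometries, from B3LYP-D3(BJ)/def2-SVP, serves both levels; the barriers are given in electronic energy, in the gas phase. At M06-2X/def2-TZVP one finds a barrier of 4.7 kcal/mol for the hydroxymethyl member and of 7.7 kcal/mol for the ethyl member: the two lie 3.0 kcal/mol apart, and the hydroxymethyl member has the lower barrier. For the hydroxymethyl member the barrier at ωB97M-V/def2-TZVP is 4.5 kcal/mol, for the ethyl member it is 7.2 kcal/mol, a gap of 2.7 kcal/mol with the hydroxymethyl member as the lower. Between M06-2X/def2-TZVP and ωB97M-V/def2-TZVP the two barriers move by -0.2 kcal/mol (the hydroxymethyl member) and -0.5 kcal/mol (the ethyl member): the gap (the ethyl member's barrier less the hydroxymethyl member's) goes from +3.0 kcal/mol to +2.7 kcal/mol and so moves by 0.3 kcal/mol. Across 77 counted pairs of 77 reactions in this class, a single barrier moves by a median of 0.6 kcal/mol, the gap of a pair by a median of 0.2 kcal/mol, signs left aside; eight of ten gaps stay within 0.3 kcal/mol; among the 51 pairs with a called gap at M06-2X/def2-TZVP the order is the same at ωB97M-V/def2-TZVP for 45, the other way round for none and too close to call for 6; this pair is among those counted. If a further pair of this class is in question, the gap at ωB97M-V/def2-TZVP is usually found within 0.3 kcal/mol of the gap at M06-2X/def2-TZVP; against a gap's 0.2 kcal/mol, a barrier's own median move is 0.6 kcal/mol: twice as much or more; none of these numbers says how accurate either level is. Here the gap moves by 0.3 kcal/mol, which is within the allowance of 0.3 kcal/mol; the order of the two holds, with the hydroxymethyl member the lower at M06-2X/def2-TZVP as at ωB97M-V/def2-TZVP.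

How often such an estimate holds was counted on some computed cases of the class; for further cases it may hold less often.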